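`CC(C)/[CH:2]=[S+:6]/[O-:3].C1CC1[C:4]#[CH:5]>>CC(C)[C@@H:2]1[S:6][O:3][C:4](C2CC2)=[CH:5]1`

`CC(C)/[CH:2]=[S+:6]/[O-:3].FC(F)(F)[C:4]#[CH:5]>>CC(C)[C@H:2]1[S:6][O:3][C:4](C(F)(F)F)=[CH:5]1`

One class holds both reactions shown: taken from left to right as drawn, either one is a 1,3-dipolar cycloaddition of a sulfine (a thiocarbonyl oxide) to an alkyne.

One group separates the two reactions: C4 bears a cyclopropyl group in the cyclopropyl member and a trifluoromethyl group in the trifluoromethyl member. On the left-hand side of each reaction stand two molecules. One is the sulfine, in which C2 bears an isopropyl group and a hydrogen and is double-bonded to S6, with a formal positive charge on S6 and a formal negative charge on O3. The other is a terminal alkyne, with C4 triple-bonded to C5. On the right-hand side stands one neutral molecule, a ring of five atoms running C2, S6, O3, C4, C5. Two bonds form: C2-C5 and O3-C4. C2-S6 drops to a single bond, C5-C4 is double where it was triple, and the formal charges on S6 and O3 are gone. No bond between labelled atoms is lost outright. The changed group sits directly on C4, an atom whose bonds change, on both sides of each reaction: on the left on an alkyne carbon, on the right on the ring carbon bonded to O3. It is attached through one carbon, and its other atoms lie beyond that carbon.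

A reaction energy is, for both members, the difference between the separate, relaxed molecules of the two sides, left-hand side subtracted from right-hand side; lower means more negative or less positive, and a lower member is named only where the two differ by more than 1.0 kcal/mol; the reaction energies compared come from the single level B3LYP-D3(BJ)/def2-SVP, for the gas phase; the structures of reactants and products were optimised once, at B3LYP-D3(BJ)/def2-SVP, and their harmonic frequencies come from that level too; in the zero-point-corrected energy each molecule's electronic energy is raised by the zero-point energy of its harmonic vibrations.

Taken in electronic energy, the reaction energy is -66.7 kcal/mol in the cyclopropyl member's case and -70.5 kcal/mol in the trifluoromethyl member's: a difference of 3.8 kcal/mol, and the trifluoromethyl member lies lower.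

The cyclopropyl member's reaction energy in the zero-point-corrected energy amounts to -62.2 kcal/mol, the trifluoromethyl member's to -66.1 kcal/mol, so that the trifluoromethyl member lies 3.9 kcal/mol lower.

Subtracting the cyclopropyl member's reaction energy from the trifluoromethyl member's gives the energy of a formal exchange: the trifluoromethyl member's reaction forwards, the cyclopropyl member's backwards.

From electronic energy to the zero-point-corrected energy, +4.5 kcal/mol is the shift of the cyclopropyl member's reaction energy and +4.4 kcal/mol that of the trifluoromethyl member's; the difference reads -3.8 kcal/mol in electronic energy and -3.9 kcal/mol in the zero-point-corrected energy and so changes by 0.1 kcal/mol.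

The count for this class covers 566 pairs built from 461 reactions: one reaction energy shifts by 4.3 kcal/mol and a pair's difference by 0.2 kcal/mol (median sizes); in eight pairs out of ten the difference changes by 0.3 kcal/mol at most; a lower member is named in electronic energy in 435 pairs; in the zero-point-corrected energy that member stays lower in 422, gives way in none, and the call is too close in 13; this pair was itself counted.

On a further pair from this class, no correction is applied: the difference in electronic energy is taken over in the zero-point-corrected energy, and eight times out of ten that misses by 0.3 kcal/mol or less; in 422 of the 435 ranked pairs the lower member stays the same; the 0.2 kcal/mol of a difference compares with 4.3 kcal/mol for a reaction energy on its own: at least double; what is measured is the change of the kind of energy, not the error of the harmonic treatment.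

The rule, applied to this pair, misses by 0.1 kcal/mol, within the 0.3 kcal/mol allowed; and the trifluoromethyl member keeps the lower reaction energy from electronic energy to the zero-point-corrected energy.

How often such an estimate holds was counted on some computed cases of the class; for further cases it may hold less often.

The def2-SVP basis is too small for the bonds of oxidised sulfur. On the same geometries the more reliable ωB97M-V/def2-TZVP gives electronic reaction energies of -54.3 kcal/mol for the cyclopropyl member and -57.6 kcal/mol for the trifluoromethyl member.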